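In `COc1ccc([C@H:7]2[CH:11]=[CH:5][CH2:4][CH:9]=[CH:1]2)cc1>>COc1ccc(-[c:7]2[cH:11][cH:5][cH:4][cH:9][cH:1]2)cc1.[H][H]`, H7-H4 forms, and H7-C7 and C4-H4 break. The step drawn here, read from left to right, is a loss of dihydrogen from a cyclohexa-1,4-diene to an arene. The reactant `COc1ccc([CH:7]2[CH:11]=[CH:5][CH2:4][CH:9]=[CH:1]2)cc1` has a six-membered carbon ring, whose atoms run C7, C11, C5, C4, C9, C1. C7 and C4 are its two saturated carbons, and C11-C5 and C9-C1 are its two double bonds. C11 and C1 are the ring neighbours of C7, and C5 and C9 are those of C4. C7 carries H7 and a para-methoxyphenyl group, with the methoxy group para to C7. C4 carries H4 and a second hydrogen that has no label. One product is dihydrogen `[H][H]`, and the other is the arene `COc1ccc(-[c:7]2[cH:11][cH:5][cH:4][cH:9][cH:1]2)cc1`. In its new ring, C7-C11, C7-C1, C5-C4 and C4-C9 gain double-bond character. C11-C5 and C9-C1, localised double bonds in the reactant, become bonds of the same arene ring. Barriers are told in electronic energy, at B3LYP-D3(BJ)/def2-SVP; every structure stays as optimised in the gas phase; a solvent model changes the energy alone; a barrier is counted from the reactant at its lowest located minimum. This step's barrier is 44.9 kcal/mol in the gas phase and 44.5 kcal/mol in a conductor-like polarizable continuum model of acetonitrile, and the shift is -0.4 kcal/mol. With 117 steps of this class counted, the shift of the barrier has -0.3 kcal/mol as its median and -0.5 kcal/mol to -0.1 kcal/mol as the span of eight in ten; this step is one of the counted; it lies within that span. As for a further step of this class, take 0.3 kcal/mol off the value in the gas phase, and the result estimates that step's barrier in the conductor-like model of acetonitrile, in most cases within 0.2 kcal/mol (so far does the span reach from its median); the margin is on the shift alone, not on how true the continuum model is; with 0.2 kcal/mol of margin on 0.3 kcal/mol, eight cases of ten share the sign of the shift, while its size runs from -0.5 kcal/mol to -0.1 kcal/mol. Carried out on this step, the rule gives 44.9 kcal/mol less 0.3 kcal/mol, that is 44.6 kcal/mol, and the calculation in the conductor-like model of acetonitrile has 44.5 kcal/mol, so that 0.1 kcal/mol lies between the two, inside the margin; the barrier in the gas phase, left as it is, lies 0.4 kcal/mol from the value computed in the conductor-like model of acetonitrile.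

How often such an estimate holds was counted on some computed cases of the class; for further cases it may hold less often.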